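Two bonds have to be made in `C[C:3](C)=[S+:9][O-:2].O=[N+]([O-])c1ccc([C:8]#[CH:1])cc1>>C[C:3]1(C)[S:9][O:2][C:8](c2ccc([N+](=O)[O-])cc2)=[CH:1]1`: C3-C1 and O2-C8. The step drawn here, read from left to right, is a 1,3-dipolar cycloaddition of a sulfine (a thiocarbonyl oxide) to an alkyne. Every bond drawn on the left persists on the right: C3-S9 drops to a single bond, and C1-C8 passes from triple to double.

The sulfine `C[C:3](C)=[S+:9][O-:2]` has C3 bearing two methyl groups and doubly bonded to S9; S9 carries a positive formal charge, and O2, bonded to S9, a negative one. The alkyne `[CH:1]#[C:8]c1ccc([N+](=O)[O-])cc1` is terminal: C1 bears hydrogen, and C8 bears a benzene ring with a nitro group in the para position. In the product `C[C:3]1(C)[CH:1]=[C:8](c2ccc([N+](=O)[O-])cc2)[O:2][S:9]1` a five-membered ring stands. C3, with both methyl groups, is bonded to S9 and to C1; O2 is bonded to S9 and to C8; C8 keeps the nitrophenyl group, and C1 keeps its hydrogen. S9 and O2 carry no formal charge there. So C3-C1 joins the carbon with the two methyl groups to the hydrogen-bearing end of the alkyne, and O2-C8 joins the oxygen to the end bearing the aryl group. The drawing names the atoms that meet, and it stops there.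

The path between the two sides needs numbers. Barriers are counted from the complex of the two partners; unless something else is named they are given in electronic energy, in the gas phase, at B3LYP-D3(BJ)/def2-SVP. The bond orders are of Wiberg's kind, in the IAO basis. The atoms to look at along the path are C3, C1, O2 and C8. 2% into the stretch of the path in which the bonds change, the electronic energy at B3LYP-D3(BJ)/def2-SVP in the gas phase stands at 13.2 kcal/mol above the complex of the two partners; C3-C1 is 2.51 Å long (bond order 0.08), O2-C8 is 2.70 Å long (0.04).

Where does the transition state lie? The transition state lies at 29% of the stretch of the path in which the bonds change. Judged by how far the bond changes have come, the transition state is early. How high does it stand? The calculation gives a 20.8 kcal/mol barrier in electronic energy above the complex of the two partners at B3LYP-D3(BJ)/def2-SVP in the gas phase. Beside it stands a 28.6 kcal/mol barrier in electronic energy above the complex of the two partners at ωB97M-V/def2-TZVP//B3LYP-D3(BJ)/def2-SVP in the gas phase. How far have C3-C1 and O2-C8 come at that saddle point? 29% into the stretch of the path in which the bonds change, the electronic energy at B3LYP-D3(BJ)/def2-SVP in the gas phase stands at 20.8 kcal/mol above the complex of the two partners; C3-C1 is 2.05 Å long (bond order 0.43), O2-C8 is 2.49 Å long (0.18). At the transition state, O2-C8 is less advanced than C3-C1.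

Do the two new bonds change together or one after the other? Along the path C3-C1 changes before O2-C8. Where on the path does each of them reach the middle of its change? C3-C1 reaches half of its change at 33% of the stretch of the path in which the bonds change, and O2-C8 reaches half of its change at 67% of that stretch.

The lengths of C3-C1 and O2-C8 are the ones to read once more. 97% into the stretch of the path in which the bonds change, the electronic energy at B3LYP-D3(BJ)/def2-SVP in the gas phase stands at 31.0 kcal/mol below the complex of the two partners; C3-C1 is 1.54 Å long (bond order 0.97), O2-C8 is 1.49 Å long (0.95). The point at 97% of that stretch is not the path's end: its energy stands 20.5 kcal/mol above the minimum at the product end of the path. The step carries a -51.5 kcal/mol reaction energy in electronic energy between the minima at the two ends of the path at B3LYP-D3(BJ)/def2-SVP in the gas phase. A basis as small as def2-SVP describes oxidised sulfur poorly. This step's reaction energy is better taken from ωB97M-V/def2-TZVP, which on the same geometries gives -43.3 kcal/mol.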